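What happens in this step, atom by atom?

Start with the groups as drawn in `C[C@@H:7]1[CH:1]=[C:5](Br)[CH2:2][N:9]=[N:6]1>>C/[CH:7]=[CH:1]\[C:5](Br)=[CH2:2].[N:9]#[N:6]`: a methyl group and a hydrogen sit on C7, next to N6, and a bromine sits on C5, next to C2, a ring methylene bonded to N9. As drawn, from left to right, this step is a retro-Diels-Alder loss of dinitrogen from a 3,6-dihydropyridazine to a diene.

The reactant is a six-membered ring of four carbons and two nitrogens. C7 is its one stereocentre, C1 shares the ring's carbon-carbon double bond with C5, and N9 shares a double bond with N6. The product side holds two molecules: an open-chain bromodiene with a methyl group at one end and a methylene group at the other, and dinitrogen. C7-N6 breaks and C2-N9 breaks. Every bond of the products joins atoms already bonded in the reactant. C7-C1 rises to a double bond, C5-C2 rises to a double bond, C1-C5 drops to a single bond, and N9-N6 rises to a triple bond. In the diene, the methyl group on C7 and the atom C5 are drawn cis across C7-C1.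

Each reaction energy is taken between the separate, relaxed molecules of the two sides; the energies are electronic, in the gas phase; both levels are run on one set of geometries, from B3LYP-D3(BJ)/def2-SVP. For this step the calculation gives a reaction energy of -36.2 kcal/mol at M06-2X/def2-TZVP and of -35.5 kcal/mol at ωB97M-V/def2-TZVP; the shift is +0.7 kcal/mol. In this class, with 345 steps counted, the shift has its median at +1.1 kcal/mol; +0.6 kcal/mol to +1.8 kcal/mol holds eight of ten; this step, one of those counted, lies inside that span. As to a further step of the class, its reaction energy at M06-2X/def2-TZVP plus 1.1 kcal/mol stands for the one at ωB97M-V/def2-TZVP, usually to within 0.7 kcal/mol (how far that span reaches from its median); the margin is on the shift between the two levels alone, not on how accurate either level is. Worked on this step, -36.2 kcal/mol plus 1.1 kcal/mol makes -35.1 kcal/mol; at ωB97M-V/def2-TZVP the calculation gives -35.5 kcal/mol; the two values lie 0.4 kcal/mol apart, inside the margin.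

How often such an estimate holds was counted on some computed cases of the class; for further cases it may hold less often.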